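`[H]/N=[CH:1]\[C:9](=[O:6])[NH2:8]`

The bonds to be made and broken run between the labelled atoms N8, C1 and C9 of `[H]/N=[CH:1]\[C:9](=[O:6])[NH2:8]>>[O+:6]#[C-:9].[H]/N=[CH:1]\[NH2:8]`. In this step a carbon-nitrogen bond forms, a carbon-carbon bond breaks, a carbon-nitrogen bond breaks and a carbon-oxygen double bond becomes a triple bond; the steps of its class, steps that start from one molecule, taken from a public data set and computed anew, all share this pattern of bonds between the same elements. Membership goes by the changing bonds and by which of them share an atom, not by what else the molecule bears; the largest member has 10 non-hydrogen atoms.

The reactant `[H]/N=[CH:1]\[C:9]([NH2:8])=[O:6]` is one open-chain molecule with two carbons, an amide whose carbonyl carbon is joined to an imine carbon. C1 is the imine carbon: it bears one hydrogen, a double bond to an unlabelled nitrogen that carries a hydrogen of its own, and a single bond to C9. C9 is the carbonyl carbon: it bears a double bond to O6 and a single bond to N8, an amino nitrogen with two hydrogens. N8 and C1 are both bonded to C9 and have no bond to each other in the reactant. The step gives two molecules. N8-C1 forms, while C9-C1 and C9-N8 break, and C9 keeps O6 as its one neighbour. In the product `[C-:9]#[O+:6]`, carbon monoxide, C9 and O6 are joined by a triple bond, with a formal negative charge on C9 and a formal positive charge on O6. In the product `[H]/N=[CH:1]\[NH2:8]`, formamidine, C1 bears N8 as its new amino group. The three bonds that form or break link C1, C9 and N8 in pairs, and at the saddle point these three atoms form a three-membered ring with O6 outside it.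

In this class one molecule passes through the saddle point; its barriers here are measured from the minimum at the reactant end of the path, at B3LYP-D3(BJ)/def2-SVP, on that level's own geometries and harmonic frequencies, the gas ideal at 1 atm, 298.15 K. A Gibbs free energy of activation adds to the electronic barrier the changes in zero-point energy, thermal enthalpy and, times minus the temperature, entropy. This step's barrier is 85.0 kcal/mol in electronic energy and 81.6 kcal/mol in free energy: a correction of -3.4 kcal/mol. A lone molecule gives up neither its translation nor much of its rotation on the way up, so the entropy term stays small: -0.1 kcal/mol. Counted over 61 of the class's steps, the correction has a median of -2.4 kcal/mol; the middle four fifths reach from -3.4 kcal/mol to -1.4 kcal/mol; the step told here lies at the lower end of that range. Taking 2.4 kcal/mol off the electronic barrier of each of these steps gave the one in free energy to within 1.0 kcal/mol in at least four cases in five: the margin to keep. Here: 82.6 kcal/mol with the median correction, 81.6 kcal/mol by the calculation: 1.0 kcal/mol apart, inside the margin.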